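`[H]/N=[C:5](\N)[C:7](N)(N)[C-:1]=[NH2+:8]`

Every reacting carbon here carries nitrogen: C7 holds two amino groups, C5 holds an amino group and a doubly bonded nitrogen with one hydrogen, and C1 holds N8, a doubly bonded nitrogen with two hydrogens. The step as drawn is `[H]/N=[C:5](\N)[C:7](N)(N)[C-:1]=[NH2+:8]>>[H]/N=[C:5](\N)[C:1]([NH2:8])=[C:7](N)N`. The bonds that change in this step: a carbon-carbon bond forms, a carbon-carbon bond breaks, a carbon-carbon single bond becomes a double bond and a carbon-nitrogen double bond becomes a single bond; the members of its class, steps that start from one molecule, drawn from a public data set and recomputed here, share this pattern. The sorting looks at the changing bonds and at which of them share an atom, at nothing beyond in the molecule; the members hold up to 10 non-hydrogen atoms. C7 is a saturated carbon with four neighbours: its two amino nitrogens, C5 and C1. C1 has two neighbours, C7 and N8, and no hydrogen. The drawing puts a formal negative charge on C1 and a formal positive charge on N8, and the molecule is neutral overall. The carbon that changes its partner is C5, which shifts from C7 to C1: C7-C5 breaks and C1-C5 forms. At the saddle point C1, C5 and C7 form a three-membered ring, and N8 lies outside it. C1-N8 drops to a single bond, and C1-C7 rises to a double bond. The product carries no formal charges. Its new features are the carbon-carbon double bond between C1 and C7 and the link from C1 to C5, and N8 is now an amino group on C1. On geometries from B3LYP-D3(BJ)/def2-SVP throughout: electronic energies in the gas phase, with barriers from the minimum at the reactant end of the path. +1.6 kcal/mol: by so much this step's barrier moves from M06-2X/def2-TZVP, 21.6 kcal/mol, to ωB97M-V/def2-TZVP, 23.2 kcal/mol. Among the 137 steps of its class computed alike the median move is +2.1 kcal/mol; between +1.2 kcal/mol and +2.8 kcal/mol lie eight of ten: this step lies inside that span. For a next step computed alike expect the barrier at ωB97M-V/def2-TZVP within 0.9 kcal/mol of its barrier at M06-2X/def2-TZVP plus the class's median: eight of ten or more of the counted steps lay inside. 1.6 kcal/mol is this step's miss with nothing added, 0.5 kcal/mol its miss with the median added (21.6 kcal/mol gives 23.7 kcal/mol, against 23.2 kcal/mol at ωB97M-V/def2-TZVP); the second is within the allowance. This step is itself among the 137 steps counted.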